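Which bonds are new and which are gone when the two molecules of this step become one? The step as drawn is `CO[B:6](OC)[CH2:8]/[CH:9]=[CH:1]/C.C[CH:7]=[O:3]>>CO[B:6](OC)[O:3][C@H:7](C)[C@@H:1](C)[CH:9]=[CH2:8]`. The step drawn here, read from left to right, is an allylboration of an aldehyde.

On the left, `CO[B:6](OC)[CH2:8]/[CH:9]=[CH:1]/C` carries a methyl group on C1, one end of the double bond C1-C9, and the boron atom B6, with its two methoxy groups, on the methylene carbon C8 next to C9. That double bond is drawn trans. Its partner, `C[CH:7]=[O:3]`, is acetaldehyde, with a methyl group on the carbonyl carbon C7 and the carbonyl oxygen O3.

On the right stands a single molecule, `CO[B:6](OC)[O:3][C@H:7](C)[C@@H:1](C)[CH:9]=[CH2:8]`, in which B6 bears three oxygen atoms, O3 among them. Two bonds are new. C1-C7 forms between the methyl-bearing end of the double bond and the carbonyl carbon, and B6-O3 forms between boron and the carbonyl oxygen. One bond is gone: C8-B6 breaks. C1-C9 drops to a single bond, C9-C8 rises to a double bond, and O3-C7 drops to a single bond. C8 is now a terminal methylene carbon. C1 and C7 are now neighbours, each with its methyl group, and both are drawn with a defined configuration.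

A reaction energy here is the product side's energy less the reactant side's, taken between the separate, relaxed molecules of the two sides; the class is one in which two molecules become one; everything here is at B3LYP-D3(BJ)/def2-SVP in the gas phase, the geometries and harmonic frequencies too. The electronic reaction energy of this step, -43.4 kcal/mol, becomes -39.3 kcal/mol with zero-point energy: the correction amounts to +4.1 kcal/mol. Every vibration keeps some energy even at absolute zero, its zero-point energy; where two molecules join, part of their translation and rotation turns into new vibrations, which add to the product side's zero-point energy. Taking every class together, over 22,029 computed steps in which two molecules become one, none larger than 28 non-hydrogen atoms, the middle one of the corrections is +4.5 kcal/mol; four in five stay between +3.4 kcal/mol and +5.6 kcal/mol; for a step whose class is not counted, that gives: electronic reaction energy plus 4.5 kcal/mol, margin 1.1 kcal/mol. That count is mostly of cycloadditions, though, and a whole class of any kind can lie outside its margin. +4.0 kcal/mol is the median correction of 98 counted steps of this one class; four in five of them lie from +3.3 kcal/mol to +4.6 kcal/mol; the step told here stands inside that range. The finer rule puts the reaction energy with zero-point energy of a further step of the class at its electronic reaction energy plus 4.0 kcal/mol, margin 0.7 kcal/mol (how far that range reaches from its median); the margins told here describe the correction's spread, not the reaction energy's accuracy. For this step the count of molecules alone leads to -38.9 kcal/mol, the calculation to -39.3 kcal/mol: a gap of 0.4 kcal/mol, inside the count's margin of 1.1 kcal/mol. The class's rule, worked likewise: -43.4 kcal/mol plus 4.0 kcal/mol gives -39.4 kcal/mol, 0.1 kcal/mol from the computed -39.3 kcal/mol, inside the class's margin of 0.7 kcal/mol; of the two the class's rule lands nearer.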